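`CC(=O)/[CH:8]=[CH:9]/[CH:3]=[CH2:4].C/[N:5]=[CH:7]/c1ccoc1`

How high is the barrier of this step, and how far does the number shift from one level of theory to another?

Take the ring of six reacting atoms at the transition state: C4, C3, C9, C8, N5 and C7, in the step `CC(=O)/[CH:8]=[CH:9]/[CH:3]=[CH2:4].C/[N:5]=[CH:7]/c1ccoc1>>CC(=O)[C@H:8]1[CH:9]=[CH:3][CH2:4][C@H:7](c2ccoc2)[N:5]1C`. In one reactant, C8, C9, C3 and C4 form a chain of alternating double and single bonds, with the acetyl group on C8. In the other, N5 carries a methyl group, C7 carries the oxygen-containing five-membered ring, and a double bond joins the two atoms. Two bonds form: C4-C7 and C8-N5. C3-C9 rises to a double bond, and C4-C3, C9-C8 and C7-N5 each drop to a single bond. The product has a new six-membered ring.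

The step drawn here, read from left to right, is a hetero-Diels-Alder reaction of a diene with a heterodienophile.

The saddle point, exo and with the acetyl carbonyl group s-cis to the C9-C8 double bond, and the minima on both sides were optimised at B3LYP-D3(BJ)/def2-SVP. Every other level here is a single point on those structures. So two questions are open. How high is the barrier at the level of the geometry, and what shift does each further level bring?

For the energies, unless something else is named, barriers are counted from the separated molecules and given in electronic energy, in the gas phase, at B3LYP-D3(BJ)/def2-SVP. The calculation places the saddle point at a barrier of 17.1 kcal/mol above the separated molecules, in electronic energy at B3LYP-D3(BJ)/def2-SVP in the gas phase. For the step as a whole, it finds a reaction energy that comes to -27.0 kcal/mol between the separate, relaxed molecules of the two sides, in electronic energy at B3LYP-D3(BJ)/def2-SVP in the gas phase.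

Now take the first of the single points. The saddle point stands at a barrier of 18.2 kcal/mol above the separated molecules, in electronic energy at PBE0-D3(BJ)/def2-TZVP//B3LYP-D3(BJ)/def2-SVP in the gas phase. The step as a whole has a reaction energy that comes to -30.1 kcal/mol between the separate, relaxed molecules of the two sides, in electronic energy at PBE0-D3(BJ)/def2-TZVP//B3LYP-D3(BJ)/def2-SVP in the gas phase. From B3LYP-D3(BJ)/def2-SVP to PBE0-D3(BJ)/def2-TZVP//B3LYP-D3(BJ)/def2-SVP the barrier, counted from the separated molecules, rises by 1.1 kcal/mol; both barriers are in electronic energy in the gas phase.

One single point remains. The saddle point stands at a barrier of 22.9 kcal/mol above the separated molecules, in electronic energy at ωB97M-V/def2-TZVP//B3LYP-D3(BJ)/def2-SVP in the gas phase. The step as a whole has a reaction energy that comes to -29.7 kcal/mol between the separate, relaxed molecules of the two sides, in electronic energy at ωB97M-V/def2-TZVP//B3LYP-D3(BJ)/def2-SVP in the gas phase. From B3LYP-D3(BJ)/def2-SVP to ωB97M-V/def2-TZVP//B3LYP-D3(BJ)/def2-SVP the barrier, counted from the separated molecules, rises by 5.8 kcal/mol; both barriers are in electronic energy in the gas phase.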